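The bonds that have to be made and broken are read from the labelled reaction `C[N:9]1[C:2](=[O:7])[C:5](=[O:8])[C:10](Cl)=[C:6]1Oc1ccccc1>>C/[N:9]=[C:6](\Oc1ccccc1)[C:10](Cl)=[C:5]=[O:8].[C-:2]#[O+:7]`. As drawn, from left to right, this step is a loss of carbon monoxide from a pyrrole-2,3-dione to an imidoylketene. Two bonds break, N9-C2 and C2-C5, and the drawing marks no bond that forms between separate atoms. The reactant holds a five-membered ring of N9, C2, C5, C10 and C6. N9 is the ring nitrogen, bonded to C2 and C6, and it bears a methyl group. C2 and C5 are neighbouring carbonyl carbons, with O7 on C2 and O8 on C5. C10 bears a chlorine atom and is double-bonded to C6, and C6 bears a phenoxy group through its oxygen. C2 has three neighbours in the reactant, N9, C5 and O7, and O7 is its one partner in the small product. That product is carbon monoxide, in which C2-O7 rises to a triple bond, with a formal negative charge on C2 and a formal positive charge on O7. The larger product is an open chain. N9-C6 rises to a double bond, which leaves N9 with the methyl carbon and C6 as its two neighbours. C10-C6 drops to a single bond. C5-C10 rises to a double bond, and C5 then stands between C10 and O8 with a double bond to each, the ketene end of the chain.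
The zero of every barrier is the reactant at its lowest located minimum; a solvent model enters by single points alone, on the geometries optimised in the gas phase; barriers are told in electronic energy, at B3LYP-D3(BJ)/def2-SVP. The barrier of this step is 46.6 kcal/mol in the gas phase, 49.7 kcal/mol in a conductor-like polarizable continuum model of toluene: a change of +3.1 kcal/mol. With 245 steps of this class counted, the shift of the barrier has +2.8 kcal/mol as its median and +2.1 kcal/mol to +3.2 kcal/mol as the span of eight in ten; this step belongs to those counted and lies within that span. For a further step that belongs to this class, the estimate of the barrier in the conductor-like model of toluene is the value in the gas phase plus 2.8 kcal/mol; that estimate has a margin of 0.7 kcal/mol, the farthest that the span runs from its median; the margin is as wide as the shift scatters in the class and says nothing of a model's accuracy. Worked through for this step, 46.6 kcal/mol plus 2.8 kcal/mol equals 49.4 kcal/mol, while the conductor-like model of toluene gives 49.7 kcal/mol; the two lie 0.3 kcal/mol apart, inside the margin; the barrier in the gas phase, left as it is, lies 3.1 kcal/mol from the value computed in the conductor-like model of toluene.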